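The bonds that have to be made and broken in `CCC[C@@H:9]1[CH:1]=[CH:2][CH:6]=[CH:5]1>>CCC[C:9]1=[CH:1][CH:2]=[CH:6][CH2:5]1` both belong to one hydrogen, H9: H9-C5 forms and H9-C9 breaks. As drawn, from left to right, this step is a [1,5]-sigmatropic hydrogen shift.

The reactant, `CCC[CH:9]1[CH:1]=[CH:2][CH:6]=[CH:5]1`, is a ring of five carbons with two double bonds and one saturated carbon, and that saturated carbon carries a propyl group as well as a hydrogen. That carbon is C9, and its hydrogen is H9. Going round the ring from C9, the atoms run C1, C2, C6, C5 and back to C9. C1 is doubly bonded to C2, C2 is singly bonded to C6, and C6 is doubly bonded to C5. C1, C2, C6 and C5 each bear one hydrogen and no other group. C5 and C9 are direct neighbours in the ring, and H9 travels from one ring atom to the atom beside it. Counted along the double bonds, the chain from C9 to C5 runs C9, C1, C2, C6, C5, which makes five atoms. C1 is also a neighbour of C9, bears one hydrogen and holds a double bond, just as C5 does; the step as drawn takes H9 to C5.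

In the same step, C9-C1 rises to a double bond, C2-C6 rises to a double bond, C1-C2 drops to a single bond and C6-C5 drops to a single bond. The product, `CCC[C:9]1=[CH:1][CH:2]=[CH:6][CH2:5]1`, is again a ring of five carbons with two double bonds and one saturated carbon. The propyl group stays on C9, which now stands in a double bond to C1 and bears no hydrogen of its own. C5 is the saturated ring carbon of the product, and it bears two hydrogens, the former H9 and the one it held in the reactant. The propyl group is the one substituent on the ring in both structures: it sits on C9, a reacting atom, right next to C5, the atom that receives H9. Every bond that changes lies in the ring or runs to H9.

How far a bond has come means the share that it has made of its change in Wiberg bond order between the path's two ends; energies are electronic, at B3LYP-D3(BJ)/def2-SVP, in the gas phase, counted from the minimum at the reactant end of the path. The step has a barrier of 24.3 kcal/mol and a reaction energy of -3.2 kcal/mol. The saddle point in numbers: H9-C5 1.32 Å (bond order 0.44) and H9-C9 1.31 Å (bond order 0.44). On the mean the two forming and breaking bonds have come 49% of their way at the saddle point; the 508 steps of its class computed alike show a median of 49%, eight of ten between 47% and 51%: this step lies inside that span. These steps split at their median reaction energy, -3.4 kcal/mol: the half with the lower reaction energies has its saddle points at a median of 49%, the other half at 50%: within a point of each other: in this class the two halves do not part; this step is of the half with the higher reaction energies. Three classes computed alike, in the order of their median reaction energies, each with that median and with the median of how far the bonds have come at its saddle points: a 1,3-dipolar cycloaddition of a nitrile oxide to an alkyne, 118 steps: -76.2 kcal/mol, 18%; a six-electron ring closure of a dienylketene to a cyclohexa-2,4-dienone, 94 steps: -28.2 kcal/mol, 28%; this step's class, 508 steps: -3.4 kcal/mol, 49%. On a next step of this step's class allow for 2 points to either side of the class's median: eight of ten or more of its steps lie within that.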